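The step as drawn is `CS(=O)(=O)[N:5]=[N+:1]=[N-:6].C[C:9]#[C:8]c1ccoc1>>CS(=O)(=O)[n:5]1[n:1][n:6][c:9](C)[c:8]1-c1ccoc1`. In the azide, N5 carries the methylsulfonyl group, N1 stands in the middle of the nitrogen chain and N6 is the bare end. In the alkyne, C8 carries the furan ring and C9 carries a methyl group. The new bonds are N5-C8 and N6-C9. The product holds a five-membered ring of three nitrogen atoms and two carbon atoms, with the sulfonyl group on N5, the furan ring on C8 and the methyl group on C9. The step drawn here, read from left to right, is a 1,3-dipolar cycloaddition of an azide to an alkyne.

How far does the barrier of this one saddle point differ from level to level? The saddle point and the minima on both sides were optimised at B3LYP-D3(BJ)/def2-SVP, and each other level named here is a single point on those geometries. Unless something else is named, barriers are counted from the separated molecules and given in electronic energy, in the gas phase, at B3LYP-D3(BJ)/def2-SVP.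

What does each change of level do to the barrier? Start with the level that keeps the basis set of the geometry. In the calculation, going from B3LYP-D3(BJ)/def2-SVP to B3LYP/def2-SVP//B3LYP-D3(BJ)/def2-SVP, in electronic energy in the gas phase, raises the barrier, counted from the separated molecules, by 8.3 kcal/mol. Two levels remain, and they share a basis set of their own. For the first of them, going from B3LYP-D3(BJ)/def2-SVP to M06-2X/6-311+G(d,p)//B3LYP-D3(BJ)/def2-SVP, in electronic energy in the gas phase, raises the barrier, counted from the separated molecules, by 6.7 kcal/mol. For the second, going from B3LYP-D3(BJ)/def2-SVP to ωB97X-D/6-311+G(d,p)//B3LYP-D3(BJ)/def2-SVP, in electronic energy in the gas phase, raises the barrier, counted from the separated molecules, by 6.0 kcal/mol.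

How high is the barrier itself at each level? The geometry's own level opens the series with a 13.1 kcal/mol barrier above the separated molecules, in electronic energy at B3LYP-D3(BJ)/def2-SVP in the gas phase. The calculation then arrives at a 21.4 kcal/mol barrier above the separated molecules, in electronic energy at B3LYP/def2-SVP//B3LYP-D3(BJ)/def2-SVP in the gas phase. Next comes a 19.8 kcal/mol barrier above the separated molecules, in electronic energy at M06-2X/6-311+G(d,p)//B3LYP-D3(BJ)/def2-SVP in the gas phase. The series closes with a 19.1 kcal/mol barrier above the separated molecules, in electronic energy at ωB97X-D/6-311+G(d,p)//B3LYP-D3(BJ)/def2-SVP in the gas phase.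

What energy lies between the two sides of the reaction as drawn? The geometry's own level has a reaction energy that comes to -66.1 kcal/mol between the separate, relaxed molecules of the two sides, in electronic energy at B3LYP-D3(BJ)/def2-SVP in the gas phase. In the same order as the barriers, the next entry is a reaction energy that comes to -56.3 kcal/mol between the separate, relaxed molecules of the two sides, in electronic energy at B3LYP/def2-SVP//B3LYP-D3(BJ)/def2-SVP in the gas phase. Then comes a reaction energy that comes to -64.0 kcal/mol between the separate, relaxed molecules of the two sides, in electronic energy at M06-2X/6-311+G(d,p)//B3LYP-D3(BJ)/def2-SVP in the gas phase. The series ends with a reaction energy that comes to -65.6 kcal/mol between the separate, relaxed molecules of the two sides, in electronic energy at ωB97X-D/6-311+G(d,p)//B3LYP-D3(BJ)/def2-SVP in the gas phase.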